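How far along its path does the saddle point of this step lie, and does the step go with the others of its class?

Begin at the reactant end of the path, before any bond has started to change. Two molecules stand there, and the reaction as drawn is `COC(=O)C[S:3]C.CC(C)[C:6](=[O:2])[O:8][OH:5]>>COC(=O)C[S@:3](C)=[O:5].CC(C)[C:6]([OH:2])=[O:8]`. As drawn, from left to right, this step is an oxidation of a sulfide or thiophene at sulfur by a peracid.

Take the sulfide, `COC(=O)C[S:3]C`. Its sulfur, S3, has two neighbours, both of them carbon. One is a methyl group. The other is a methylene carbon, and that carbon carries a methyl ester group. The carbonyl carbon of the ester therefore stands two bonds away from the sulfur. At this end of the path S3 bears no oxygen.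

Now take the peracid, `CC(C)[C:6](=[O:2])[O:8][OH:5]`. Its carbon C6 carries an isopropyl group, a doubly bonded oxygen, O2, and a singly bonded oxygen, O8. O8 is joined to a second oxygen, O5, and O5 carries the hydrogen H5. The reacting atoms of this molecule are C6, O2, O8, O5 and H5, and with S3 that makes six named atoms in all.

Go to the other end of the drawing and compare. The sulfur keeps its methyl group and its methylene carbon with the ester, and it now carries O5 by a double bond as drawn. The peracid has become a carboxylic acid: C6 still bears the isopropyl group, O8 is now its doubly bonded oxygen, and O2 is now the oxygen that carries the former H5.

Reading the two ends against each other gives the list of changes. Two bonds form: S3-O5 and H5-O2. Two bonds break: O5-H5 and O5-O8. Two further bonds stay in place and change their order: O8-C6 rises to a double bond, and C6-O2 drops to a single bond. O5 passes from the peracid to the sulfur, and H5 passes from O5 to O2. The methyl, methylene, ester and isopropyl groups stand on the same atoms at both ends. All six changes belong to the same step.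

How far a bond has come means the share that it has made of its change in Wiberg bond order between the path's two ends; energies are electronic, at B3LYP-D3(BJ)/def2-SVP, in the gas phase, counted from the complex of the two partners. This step's barrier is 14.6 kcal/mol and its reaction energy -38.1 kcal/mol. The saddle point in numbers: S3-O5 2.13 Å (bond order 0.46), H5-O2 1.67 Å (bond order 0.14), O5-H5 1.01 Å (bond order 0.72) and O5-O8 1.86 Å (bond order 0.48). On the mean the four forming and breaking bonds have come 28% of their way at the saddle point; the 74 steps of its class computed alike show a median of 26%, eight of ten between 22% and 32%: this step lies inside that span. Up to a reaction energy of -41.7 kcal/mol, their median, these steps make up the more downhill half, with saddle points at a median of 24%; the other half at 28%: in this class the bonds have come less far at the saddle points of the more downhill steps; this step is of the less downhill half. The 116 classes computed alike, cut in three by their median reaction energies: in the most downhill third (-107.7 kcal/mol to -31.9 kcal/mol) the classes' saddle points lie at a median of 27%, in the middle third at 40%, in the third at the uphill end (-6.0 kcal/mol to +37.8 kcal/mol) at 51%; this step's class, at -41.7 kcal/mol, is of the first third; for related steps textbooks know this direction, the more downhill the earlier the saddle point, as the Hammond postulate. On a next step of this step's class allow for 6 points to either side of the class's median: eight of ten or more of its steps lie within that; less far the more downhill that next step is. A basis as small as def2-SVP describes oxidised sulfur poorly. On the same geometries the more reliable ωB97M-V/def2-TZVP gives this step a reaction energy of -48.7 kcal/mol. At ωB97M-V/def2-TZVP the median reaction energy for this step's class would be about -52 kcal/mol in place of -41.7 kcal/mol.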